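`C[N:1]([CH:6]=O)[CH:5]=O`

Let us draw the ring in which the bonds change: N1, C5, H5 and C6, the four reacting atoms as they stand at the saddle point. The starting molecule is `C[N:1]([CH:6]=O)[CH:5]=O`, a nitrogen that carries a methyl group and two formyl groups. One formyl carbon is C5, and it holds H5. The other formyl carbon is C6, and it is attached to N1.

What has to happen to reach `C[N:1]=[C:5]=O` and `O=[CH2:6]`? We read it off the drawing. C5-H5 breaks. C6-H5 forms. N1-C6 breaks, and with that the second formyl group leaves as a molecule of its own, carrying the hydrogen it has picked up. N1-C5 rises to a double bond, and what remains on nitrogen is the methyl group and a carbon doubly bonded on both sides. In all, a hydrogen crosses from one formyl carbon to the other while nitrogen lets one of them go.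

Before we write any energy on the board we fix the convention: unless something else is named, an energy here is an electronic energy at B3LYP-D3(BJ)/def2-SVP in the gas phase, and a barrier is counted from the minimum at the reactant end of the path. That is also where the geometries come from; the saddle point and the minima on either side of it were optimised there, and every other level we mention is a single point on those structures.

Now the questions. How high is the climb to this ring of four? And how much does the answer move when we keep the structures and change only the level?

For the geometry's own level, the calculation gives a barrier of 73.1 kcal/mol in electronic energy above the minimum at the reactant end of the path at B3LYP-D3(BJ)/def2-SVP in the gas phase.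

We go through the others one functional after another. With the dispersion term taken out, the calculation gives a barrier of 72.5 kcal/mol in electronic energy above the minimum at the reactant end of the path at B3LYP/def2-SVP//B3LYP-D3(BJ)/def2-SVP in the gas phase. Next on the board we write a barrier of 77.4 kcal/mol in electronic energy above the minimum at the reactant end of the path at M06-2X/def2-TZVP//B3LYP-D3(BJ)/def2-SVP in the gas phase. The third single point gives a barrier of 76.1 kcal/mol in electronic energy above the minimum at the reactant end of the path at ωB97M-V/def2-TZVP//B3LYP-D3(BJ)/def2-SVP in the gas phase.

The reaction energies get a paragraph to themselves. Where do the two fragments lie against the starting molecule? At the geometry's own level the calculation gives a reaction energy of 29.4 kcal/mol in electronic energy between the minima at the two ends of the path at B3LYP-D3(BJ)/def2-SVP in the gas phase. The same functional alone gives a reaction energy of 28.2 kcal/mol in electronic energy between the minima at the two ends of the path at B3LYP/def2-SVP//B3LYP-D3(BJ)/def2-SVP in the gas phase. Then come a reaction energy of 28.7 kcal/mol in electronic energy between the minima at the two ends of the path at M06-2X/def2-TZVP//B3LYP-D3(BJ)/def2-SVP in the gas phase and a reaction energy of 28.9 kcal/mol in electronic energy between the minima at the two ends of the path at ωB97M-V/def2-TZVP//B3LYP-D3(BJ)/def2-SVP in the gas phase.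

Now the shifts of the barrier against the geometry's own level, in the same order. As for the dispersion term, at B3LYP-D3(BJ)/def2-SVP, in electronic energy, the D3(BJ) dispersion term moves the barrier, counted from the minimum at the reactant end of the path, by 0.5 kcal/mol, which counts as about the same. For the second functional, going from B3LYP-D3(BJ)/def2-SVP to M06-2X/def2-TZVP//B3LYP-D3(BJ)/def2-SVP, in electronic energy in the gas phase, raises the barrier, counted from the minimum at the reactant end of the path, by 4.4 kcal/mol. For the third, going from B3LYP-D3(BJ)/def2-SVP to ωB97M-V/def2-TZVP//B3LYP-D3(BJ)/def2-SVP, in electronic energy in the gas phase, raises the barrier, counted from the minimum at the reactant end of the path, by 3.1 kcal/mol.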